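Let us start with the bonds. In `C[N:9]1[C@H](C#N)[C@@H:3]1C>>C[NH+:9]1[C@H](C#N)[C-:3]1C` the hydrogen H3 leaves the ring carbon C3 and lands on the ring nitrogen N9 next door: C3-H3 breaks, N9-H3 forms. The reactant `C[C@H:3]1[C@@H](C#N)[N:9]1C` is a three-membered ring of one nitrogen and two carbons; the nitrogen carries a methyl group, one ring carbon carries the cyano group, and C3 carries a methyl group and H3. In the product `C[C-:3]1[C@@H](C#N)[NH+:9]1C` the ring is still there as drawn, but N9 now bears the former H3 and a formal positive charge, and C3 bears a formal negative charge. C3 and N9 are bonded to one another, so the reacting atoms C3, H3 and N9 close a ring of three atoms at the saddle point. Which other reactions change these same two bonds, and what can they tell us before we look at our own case?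

What makes these reactions one class: N9-H3 forms, and C3-H3 breaks; one reactant molecule; the data set of Grambow, Pattanaik and Green, computed anew at B3LYP-D3(BJ)/def2-SVP. Nothing else is shared by rule. The numbers of the class are counted over 52 of the reactions of this class from the data set of Grambow, Pattanaik and Green that we have computed anew, drawn by lot, each with a path of our own that joins its two ends.

We take the geometry before the energies. How long are the two bonds to the migrating hydrogen at the saddle points of that set? For the breaking bond the spread runs from a 10th-percentile C3-H3 length of 1.35 Å at the transition states of the class to a 90th-percentile C3-H3 length of 1.57 Å. For the forming bond we have the upper end, a 90th-percentile N9-H3 length of 1.25 Å. What does the card then say for our aziridine, with our reaction kept out of the count? On the forming side, the class card's estimate of 1.18 Å for N9-H3 at the transition state, made without this reaction, came out 0.04 Å too short. On the breaking side, the class card's estimate of 1.39 Å for C3-H3 at the transition state, made without this reaction, came out 0.04 Å too long. The optimised saddle point of this reaction itself has lengths of 1.22 Å for N9-H3 and 1.35 Å for C3-H3 at the transition state. As to where it sits along the path, the transition state is central.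

Now we turn to the energies, and we write the convention on the board once: unless something else is named, an energy here is an electronic energy at ωB97M-V/def2-TZVP on geometries from B3LYP-D3(BJ)/def2-SVP in the gas phase, and a barrier is counted from the minimum at the reactant end of the path.

How high do barriers of this set lie? Our anchor is a median barrier of the class of 75.6 kcal/mol in electronic energy above the minimum at the reactant end of the path. Toward the bottom of the spread we find a 10th-percentile barrier of the class of 64.9 kcal/mol. These two numbers describe the set, and the median is not the barrier of our reaction.

What does the card offer for our own hydrogen shift, and how close does it come? For this case, the class card's estimate of 75.3 kcal/mol for the barrier in electronic energy above the minimum at the reactant end of the path at ωB97M-V/def2-TZVP//B3LYP-D3(BJ)/def2-SVP in the gas phase, made without this reaction, came out 2.6 kcal/mol too low. How much trust does such an estimate carry across the set? Testing the card on itself yields a mean absolute error of 8.9 kcal/mol for the card's own estimate of the barrier in electronic energy (the median of the other members), each member left out in turn. Counted the strict way, for 10% of the members the left-out estimate lies within two kcal/mol of the calculated barrier.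

What remains is the case's own calculation. Between the neutral ring and the charge-separated product we find a reaction energy of 50.9 kcal/mol in electronic energy between the minima at the two ends of the path at ωB97M-V/def2-TZVP//B3LYP-D3(BJ)/def2-SVP in the gas phase. And for the climb to the three-atom saddle point, the computation on this reaction gives a barrier of 77.9 kcal/mol in electronic energy above the minimum at the reactant end of the path at ωB97M-V/def2-TZVP//B3LYP-D3(BJ)/def2-SVP in the gas phase.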